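Seeing `FC(F)[CH2:6][OH:1].C/[N:4]=[CH:3]/CC1OCCO1>>FC(F)[CH:6]=[O:1].C[NH:4][CH2:3]CC1OCCO1`, the forecaster thought of one cyclic motion that should carry H6 from C6 to C3 as a hydride and H1 from O1 to N4 as a proton.

As drawn, from left to right, this step is an uncatalysed transfer of two hydrogens from an alcohol to an imine.

Partner A is `[OH:1][CH2:6]C(F)F`, which bears O1, H6, C6 and H1, and partner B is `C/[N:4]=[CH:3]/CC1OCCO1`, which bears C3 and N4.

Let us read the board slowly before anyone reaches for an energy. On partner A, C6 carries O1 and the difluoromethyl group. On partner B, N4 carries a methyl group, and C3 carries a methylene group that leads to a ring with two oxygens. That ring holds five atoms. We mark the changes one by one: H6-C3 forms and H1-N4 forms, while H6-C6 breaks and O1-H1 breaks. C6-O1 rises to a double bond and C3-N4 drops to a single bond.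

Back to the forecaster's reasoning. The forecaster argued that no metal or acid was there to organise the partners or to polarise the imine. It reasoned that a carbon-hydrogen bond would have to break heterolytically in the same motion as an oxygen-hydrogen bond. The forecaster thought that the difluoromethyl group would pull electron density from the bond to H6, and it reasoned that H6 would then be a poorer hydride and the barrier would climb. The forecaster judged that the fluorines would destabilise the aldehyde, so the step should end roughly balanced in energy. From that balance the forecaster inferred a central transition state. It pictured the hydride transfer partway along and expected the proton transfer to trail it. The forecaster judged that the methyl group would make N4 a reasonable proton acceptor. O1-H1 should then stretch to a lesser degree than H6-C6, since N4 would accept the proton readily once hydride delivery built negative charge there. The forecaster concluded with one figure for the barrier and one length each for H6-C6 and O1-H1.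

How high is the climb, then? What follows is electronic energy at ωB97M-V/def2-TZVP on geometries from B3LYP-D3(BJ)/def2-SVP in the gas phase, with each barrier counted from the separated molecules, wherever nothing else is named. The heights come next, one method after another. Level after level on the same structures (the saddle point and the minima on both sides, from B3LYP-D3(BJ)/def2-SVP), the barrier in electronic energy above the separated molecules in the gas phase reads 17.0 kcal/mol at B3LYP-D3(BJ)/def2-SVP, 28.7 kcal/mol at M06-2X/6-311+G(d,p), 22.1 kcal/mol at PBE0-D3(BJ)/def2-TZVP, 25.6 kcal/mol at ωB97X-D/6-311+G(d,p) and 28.8 kcal/mol at ωB97M-V/def2-TZVP. The blind forecast of 38.0 kcal/mol for the barrier in electronic energy above the separated molecules at ωB97M-V/def2-TZVP//B3LYP-D3(BJ)/def2-SVP in the gas phase came out 9.2 kcal/mol too high. Beside that climb we write a reaction energy of 3.7 kcal/mol in electronic energy between the separate, relaxed molecules of the two sides at ωB97M-V/def2-TZVP//B3LYP-D3(BJ)/def2-SVP in the gas phase.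

Next we look at the saddle point itself. The calculation finds a single imaginary frequency of 650i cm-1, and the path runs in one stage.

Take the bond that leaves C6. We begin with H6-C6 at 1.11 Å at the reactant end of the path and arrive at H6-C6 at 1.27 Å at the transition state. The forecast of 1.35 Å for H6-C6 came out 0.08 Å too long, which counts as a hit.

Over on the oxygen, the computed structures have O1-H1 at 1.00 Å at the reactant end of the path and then O1-H1 at 1.56 Å at the transition state. The forecast of 1.12 Å for O1-H1 came out 0.44 Å too short.

What of the two bonds that form? The optimised structure has H6-C3 at 1.56 Å and H1-N4 at 1.08 Å.

Then we follow the atoms as they cross the saddle. H6-C3 makes up 39% of the stretching of the four forming and breaking bonds in the imaginary mode, and O1-H1 makes up 36% of the stretching of the four forming and breaking bonds in the imaginary mode.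

To say how far each bond has come we need a yardstick. Charges are IAO charges and bond orders are Wiberg bond orders in the IAO basis, at B3LYP-D3(BJ)/def2-SVP. We write the values in pairs on the board. The bond order of O1-H1 at the transition state, 0.17, is smaller than that of H6-C6, 0.60, and the bond order of H6-C3 at the transition state, 0.30, is smaller than that of H1-N4, 0.71. Now the charge on each partner. Partner A has taken up 0.13 e of charge at the transition state, and partner B has given up 0.13 e of charge at the transition state.

Now for the progress of each bond. On the carbon side, H6-C6 stands at 36% of its change in bond order at the transition state, and H6-C3 stands at 33% of its change in bond order. On the side of oxygen and nitrogen, O1-H1 stands at 77% of its change in bond order, and H1-N4 stands at 76% of its change in bond order. Along the path O1-H1 changes before H6-C6. The forecaster's guess that the proton transfer would trail the hydride transfer does not hold. The four forming and breaking bonds have made 56% of their change in bond order on average at the transition state.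

That brings us to the overall look of the saddle point: the blind forecast that the transition state would be central holds: the saddle point is central.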